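In `[CH:6]#[N+:4][S-:5].Cc1cccc(/[CH:3]=[N:1]/C)c1>>Cc1cccc([C@@H:3]2[CH:6]=[N:4][S:5][N:1]2C)c1` two bonds have to be made, C6-C3 and S5-N1. The drawing marks no bond as broken outright. It shows C6-N4 as a triple bond on the left and a double bond on the right, and C3-N1 as a double bond on the left and a single bond on the right. In `[CH:6]#[N+:4][S-:5]`, C6 is the end carbon, N4 stands in the middle with a plus charge, and S5 stands at the other end with a minus charge. In `C/[N:1]=[CH:3]/c1cccc(C)c1`, C3 carries the aryl ring with its methyl group, and N1 carries a methyl group of its own. Both groups stay where they are, and the plus and minus charges are gone from the product. The product is a five-membered ring holding two carbons, two nitrogens and one sulfur.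

The step drawn here, read from left to right, is a 1,3-dipolar cycloaddition of a nitrile sulfide to an imine. This way round is computed here as a rival to the other one; whether partners of these two kinds take it in an experiment is not said here.

When somebody hands me a barrier, I want four answers. How high is the climb? From which starting point is it counted? How much does the number move with the method? Where does the step lead?

One convention covers the energies from here on: the level is ωB97M-V/def2-TZVP//B3LYP-D3(BJ)/def2-SVP in the gas phase and the energies are given in electronic energy, unless something else is named; a barrier is counted from the separated molecules. On that footing, the step has to clear a barrier of 15.6 kcal/mol in electronic energy above the separated molecules at ωB97M-V/def2-TZVP//B3LYP-D3(BJ)/def2-SVP in the gas phase. The two molecules also meet in a complex at the reactant end of the path, and that minimum is a starting point of its own. From there, the same saddle point carries a barrier of 22.0 kcal/mol in electronic energy above the complex of the two partners at ωB97M-V/def2-TZVP//B3LYP-D3(BJ)/def2-SVP in the gas phase. The method that produced the geometries has its own figure for the distance between the two starting points. Counted from the complex of the two partners the barrier in electronic energy at B3LYP-D3(BJ)/def2-SVP in the gas phase is 7.5 kcal/mol higher than counted from the separated molecules. Keep basis-set superposition in mind: with a double-zeta basis, partners that sit close use each other's basis functions, so the complex and the saddle point both come out a few kcal/mol too low relative to the separated molecules.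

Now leave the structures alone and change only the method. On the geometries optimised at B3LYP-D3(BJ)/def2-SVP, the saddle point's and those of the minima on both sides, the barrier in electronic energy above the separated molecules in the gas phase comes to 11.1 kcal/mol at B3LYP-D3(BJ)/def2-SVP, 11.2 kcal/mol at B3LYP-D3(BJ)/6-31G(d), 9.7 kcal/mol at PBE0-D3(BJ)/def2-SVP, 15.3 kcal/mol at ωB97X-D/def2-SVP and 15.6 kcal/mol at ωB97M-V/def2-TZVP. Take the swaps one at a time, each against the method that produced the geometries. With the basis set swapped, in electronic energy in the gas phase, the change from B3LYP-D3(BJ)/def2-SVP to B3LYP-D3(BJ)/6-31G(d)//B3LYP-D3(BJ)/def2-SVP moves the barrier, counted from the separated molecules, by 0.1 kcal/mol, which counts as about the same. With another method, in electronic energy in the gas phase, the change from B3LYP-D3(BJ)/def2-SVP to PBE0-D3(BJ)/def2-SVP//B3LYP-D3(BJ)/def2-SVP lowers the barrier, counted from the separated molecules, by 1.4 kcal/mol. With one more method, in electronic energy in the gas phase, the change from B3LYP-D3(BJ)/def2-SVP to ωB97X-D/def2-SVP//B3LYP-D3(BJ)/def2-SVP raises the barrier, counted from the separated molecules, by 4.2 kcal/mol.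

That leaves the question of where the step leads. The step carries a -17.6 kcal/mol reaction energy in electronic energy between the minima at the two ends of the path at B3LYP-D3(BJ)/def2-SVP in the gas phase. It also carries a -28.4 kcal/mol reaction energy in electronic energy between the minima at the two ends of the path at ωB97M-V/def2-TZVP//B3LYP-D3(BJ)/def2-SVP in the gas phase.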